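`C[Si](C)(C)OC/[CH:6]=[O+:1]/[BH3-:8]`

Which bonds have to be made and broken between H8, C6, B8 and O1 in `C[Si](C)(C)OC/[CH:6]=[O+:1]/[BH3-:8]>>C[Si](C)(C)OC[CH2:6][O:1][BH2:8]`? As drawn, from left to right, this step is a hydride shift from boron to carbon in the Lewis adduct of a borane and a carbonyl compound. The bond to be made is H8-C6, and the bond to be broken is B8-H8. C6-O1 is drawn as a double bond in the reactant and drops to a single bond in the product. B8-O1 is drawn as a single bond on both sides.

The reactant is one molecule, an open chain of atoms with no ring. At one end stands a silicon atom that bears three methyl groups. The silicon atom is bonded to an ether oxygen, that oxygen to a methylene carbon, and the methylene carbon to C6. C6 is bonded to the methylene carbon, to O1 and to one hydrogen atom. O1 carries the formal positive charge and is bonded to C6 and to B8. B8 carries the formal negative charge and bears three hydrogen atoms, of which H8 is one. The four reacting atoms are linked in the order H8, B8, O1, C6, with H8 and C6 at the two ends of that run of bonds. The silicon atom, its three methyl groups, the ether oxygen and the methylene carbon belong to no bond that changes.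

The new bond in the product is H8-C6. The product is neutral as drawn: C6 now bears two hydrogen atoms, the former H8 among them, and B8 now bears two hydrogen atoms and O1.

Both barriers count from the reactant at its lowest located minimum, at B3LYP-D3(BJ)/def2-SVP in the gas phase, with geometries and harmonic frequencies of that level; in this class one molecule passes through the saddle point. Vibrations keep half a quantum each even at absolute zero: the zero-point energy; its change on the way to the saddle point goes into the barrier. 16.0 kcal/mol in electronic energy, 15.1 kcal/mol with zero-point energy: a correction of -0.9 kcal/mol. In the 177 reactions counted for this class the median correction is -0.9 kcal/mol, four in five from -1.2 kcal/mol to -0.7 kcal/mol. What to try on a further reaction of the class: take off 0.9 kcal/mol, allow a margin of 0.3 kcal/mol; at least four cases in five stayed inside that. 16.0 kcal/mol less 0.9 kcal/mol leaves 15.1 kcal/mol; computed: 15.1 kcal/mol; the gap, 0.0 kcal/mol, lies inside the margin.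

How often such an estimate holds was counted on some computed cases of the class; for further cases it may hold less often.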